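Which way round can the alkyne add to this diene, and how do the two ways compare at their transition states?

Let us begin with the drawing, before any energy comes in. The diene is `CO[C:2](=[CH2:6])/[CH:7]=[CH:1]/c1ccccc1`. A methoxy group sits on C2 and a phenyl group on C1. C7, bearing one hydrogen, stands between them, and C6 is a methylene end attached to C2. The partner is `N#C[C:9]#[CH:8]`. Its triple bond joins C8, which bears a hydrogen, to C9, which bears the cyano group. The diene's two ends are C1 and C6. Each takes one alkyne carbon, so a six-membered ring closes.

That leaves two ways to pair the ends. Path 2 runs as `CO[C:2](=[CH2:6])/[CH:7]=[CH:1]/c1ccccc1.N#C[C:9]#[CH:8]>>CO[C:2]1=[CH:7][C@@H:1](c2ccccc2)[CH:8]=[C:9](C#N)[CH2:6]1`. There C6-C9 forms and C1-C8 forms, so the cyano-bearing carbon is joined to the methylene carbon, and the phenyl-bearing carbon is joined to C8. Path 1 runs as `CO[C:2](=[CH2:6])/[CH:7]=[CH:1]/c1ccccc1.N#C[C:9]#[CH:8]>>CO[C:2]1=[CH:7][C@H:1](c2ccccc2)[C:9](C#N)=[CH:8][CH2:6]1`. Here C6-C8 forms and C1-C9 forms, so the carbons bearing the phenyl and cyano groups end up bonded to each other. The rest of the drawing changes alike in both paths: C2-C7 rises to a double bond, C6-C2 and C7-C1 drop to single bonds, and the alkyne's triple bond ends as a ring double bond.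

Three things are open, then. How far has each new bond come at each transition state? How high is each barrier? And do the two paths differ in the way their bonds form?

Take path 1. Its reacting atoms form a ring of six atoms at the transition state. The optimised structure has C6-C8 at 1.99 Å and C1-C9 at 2.94 Å at the transition state of path 1. To say how far a bond has come, we need a measure: bond orders are Wiberg bond orders in the IAO basis, at B3LYP-D3(BJ)/def2-SVP. On that measure, the two forming bonds have made 27% of their change in bond order on average at the transition state of path 1.

Now path 2, whose reacting atoms also form a ring of six atoms. Its saddle point shows C6-C9 at 2.29 Å and C1-C8 at 2.21 Å at the transition state of path 2. For this structure, the two forming bonds have made 31% of their change in bond order on average.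

Next come the heights. Unless something else is named, an energy here is an electronic energy at ωB97M-V/def2-TZVP on geometries from B3LYP-D3(BJ)/def2-SVP in the gas phase and a barrier is counted from the separated molecules. With that settled, the barrier in electronic energy above the separated molecules at ωB97M-V/def2-TZVP//B3LYP-D3(BJ)/def2-SVP in the gas phase on path 1, 20.0 kcal/mol, and that on path 2, 20.1 kcal/mol, are about the same. Put as a gap, the barrier in electronic energy above the separated molecules at ωB97M-V/def2-TZVP//B3LYP-D3(BJ)/def2-SVP in the gas phase of path 2 and that of path 1 lie 0.1 kcal/mol apart, which counts as about the same. For the verdict, path 1 and path 2 lie too close to name a winner.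

What about the far ends of the two paths? The reaction energy in electronic energy between the separate, relaxed molecules of the two sides at ωB97M-V/def2-TZVP//B3LYP-D3(BJ)/def2-SVP in the gas phase on path 1, -65.4 kcal/mol, and that on path 2, -65.2 kcal/mol, are about the same.

Now let us look at what sets the two transition states apart, one question at a time. Where along the path does each saddle point stand? In the calculation, the transition state is early in both paths. How do the two compare in bond change? Side by side, the mean share of their change in bond order that the two forming bonds have made at the transition state of path 1, 27%, and that at the transition state of path 2, 31%, are about the same.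

And how evenly do the two forming bonds share that change in each path? The synchronicity at the transition state of path 2, 0.94, is larger than that at the transition state of path 1, 0.35. Bond by bond, at the transition state of path 1, C1-C9 is less advanced than C6-C8, and C1-C8 and C6-C9 are about equally far along at the transition state of path 2.

Beside the barriers you have already seen stands a second pair: the barrier in electronic energy above the separated molecules at B3LYP-D3(BJ)/def2-SVP in the gas phase on path 1, 10.2 kcal/mol, is lower than that on path 2, 15.1 kcal/mol.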